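How do these two molecules become one ring, and how high is the barrier on the way?

Good question, and we can work much of it out from the structures, so let us start at the reactant end of the path, where every bond stands as drawn: `CC[C:4]#[N+:6][CH2-:1].C=[C:9]=[CH2:2]>>C=[C:9]1[CH2:1][N:6]=[C:4](CC)[CH2:2]1`.

The left-hand partner is `CC[C:4]#[N+:6][CH2-:1]`. Its chain runs from the ethyl group to C4, from C4 by a triple bond to N6, and from N6 to C1, a methylene carbon. N6 bears the formal positive charge and C1 the formal negative charge. The other partner is `C=[C:9]=[CH2:2]`, a row of three carbons in which C9 stands in the middle, with a double bond to C2 on one side and a double bond to a terminal methylene group on the other.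

The step drawn here, read from left to right, is a 1,3-dipolar cycloaddition of a nitrile ylide to an alkene.

Now read the right-hand side, `C=[C:9]1[CH2:1][N:6]=[C:4](CC)[CH2:2]1`. It holds a five-membered ring, and walking round it we meet C1, N6, C4, C2 and C9. Three of these ring atoms come from the left-hand partner and two from the other one. The ethyl group stays on C4, and the terminal methylene group stays outside the ring, still joined to C9 by a double bond. N6 carries a double bond to C4 and no formal charge. So two bonds form: C4-C2 closes one side of the ring, and C1-C9 closes the other. C2-C9 drops to a single bond.

Two conventions come next, and then we walk the path. Unless something else is named, barriers are counted from the complex of the two partners and given in electronic energy, in the gas phase, at B3LYP-D3(BJ)/def2-SVP. The charges are IAO charges and the bond orders are of Wiberg's kind, in the IAO basis.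

Take the atom pairs C4 and C2, C1 and C9: once 26% of the stretch of the path in which the bonds change lies behind, the electronic energy at B3LYP-D3(BJ)/def2-SVP in the gas phase has come to 9.1 kcal/mol above the complex of the two partners; C4-C2 measures 2.56 Å (bond order 0.17), C1-C9 measures 2.52 Å (0.17).

Where does the transition state lie? The transition state lies at 31% of the stretch of the path in which the bonds change. How high is the barrier there? The calculation gives a barrier that comes to 9.3 kcal/mol in electronic energy above the complex of the two partners at B3LYP-D3(BJ)/def2-SVP in the gas phase. Beside it stands a barrier that comes to 11.2 kcal/mol in electronic energy above the complex of the two partners at ωB97M-V/def2-TZVP//B3LYP-D3(BJ)/def2-SVP in the gas phase.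

How far have C4-C2 and C1-C9 come at that saddle point? The two forming bonds have made 22% of their change in bond order at the transition state, on average: by that measure (under 40% early, over 60% late) it is early; where it lies on the way, in per cent of the stretch, is another measure. Along the path the bonds change in one stage.

Now turn to C4-C2 and C1-C9 again: once 100% of the stretch of the path in which the bonds change lies behind, the electronic energy at B3LYP-D3(BJ)/def2-SVP in the gas phase has come to 56.4 kcal/mol below the complex of the two partners; C4-C2 measures 1.80 Å (bond order 0.91), C1-C9 measures 1.54 Å (0.97). The point at 100% of that stretch is not the path's end: its energy stands 23.2 kcal/mol above the minimum at the product end of the path. In the calculation, the step has a reaction energy of -79.6 kcal/mol in electronic energy between the minima at the two ends of the path at B3LYP-D3(BJ)/def2-SVP in the gas phase.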